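Look at the step as drawn: `N#CC[N:9]=[N+:6]=[N-:4].C[C:8]#[C:2]Cc1ccccc1>>C[c:8]1[n:9](CC#N)[n:6][n:4][c:2]1Cc1ccccc1`. On the left, N9 is the azide end that carries a methylene group, and that methylene group carries the cyano group. N6 stands in the middle of the azide, and N4 is its bare far end. In the second molecule, C8-C2 is drawn as a triple bond. C8 carries a methyl group, and C2 carries a methylene group with a phenyl ring on it. What must happen? Two bonds form, N9-C8 and N4-C2. The product on the right has a ring of five atoms, with the methyl group and the methylene group from the azide on neighbouring ring atoms. As drawn, from left to right, this step is a 1,3-dipolar cycloaddition of an azide to an alkyne.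

Where was the saddle point found? The saddle point and the minima on both sides were optimised at B3LYP-D3(BJ)/def2-SVP, and every other level you meet today is a single point on those geometries. Two questions are open. What does going from the geometry's own level to each other level do to the barrier? And how high is the barrier at each level? You need the convention before any energy.

The setting, unless another is named: electronic energy, B3LYP-D3(BJ)/def2-SVP, the gas phase, with a barrier measured from the separated molecules.

Shifts come first, barriers after, so keep your eye on the direction each time. Begin on the same basis set. In electronic energy in the gas phase, the change from B3LYP-D3(BJ)/def2-SVP to B3LYP/def2-SVP//B3LYP-D3(BJ)/def2-SVP raises the barrier, counted from the separated molecules, by 6.7 kcal/mol. Now take two other basis sets, one at a time. In electronic energy in the gas phase, the change from B3LYP-D3(BJ)/def2-SVP to B3LYP-D3(BJ)/6-31G(d)//B3LYP-D3(BJ)/def2-SVP lowers the barrier, counted from the separated molecules, by 1.4 kcal/mol. And the second one? In electronic energy in the gas phase, the change from B3LYP-D3(BJ)/def2-SVP to B3LYP-D3(BJ)/def2-TZVP//B3LYP-D3(BJ)/def2-SVP raises the barrier, counted from the separated molecules, by 3.3 kcal/mol. Last come two levels that differ from the geometry's own level in functional and in basis set. In electronic energy in the gas phase, the change from B3LYP-D3(BJ)/def2-SVP to M06-2X/6-311+G(d,p)//B3LYP-D3(BJ)/def2-SVP raises the barrier, counted from the separated molecules, by 6.0 kcal/mol. What about the other one? In electronic energy in the gas phase, the change from B3LYP-D3(BJ)/def2-SVP to ωB97X-D/6-311+G(d,p)//B3LYP-D3(BJ)/def2-SVP raises the barrier, counted from the separated molecules, by 5.2 kcal/mol.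

And the barriers themselves, in that same order of levels? Level after level on the same structures (the saddle point and the minima on both sides, from B3LYP-D3(BJ)/def2-SVP), the barrier in electronic energy above the separated molecules in the gas phase reads 13.5 kcal/mol at B3LYP-D3(BJ)/def2-SVP, 20.2 kcal/mol at B3LYP/def2-SVP, 12.1 kcal/mol at B3LYP-D3(BJ)/6-31G(d), 16.8 kcal/mol at B3LYP-D3(BJ)/def2-TZVP, 19.5 kcal/mol at M06-2X/6-311+G(d,p) and 18.7 kcal/mol at ωB97X-D/6-311+G(d,p).

Now the other end of the step: what separates the two sides as drawn? You start from the geometry's own level, with a reaction energy that comes to -75.3 kcal/mol in electronic energy between the separate, relaxed molecules of the two sides at B3LYP-D3(BJ)/def2-SVP in the gas phase. Beside it stands a reaction energy that comes to -66.7 kcal/mol in electronic energy between the separate, relaxed molecules of the two sides at B3LYP/def2-SVP//B3LYP-D3(BJ)/def2-SVP in the gas phase. The two other basis sets come next, the first with a reaction energy that comes to -76.6 kcal/mol in electronic energy between the separate, relaxed molecules of the two sides at B3LYP-D3(BJ)/6-31G(d)//B3LYP-D3(BJ)/def2-SVP in the gas phase. The second has a reaction energy that comes to -67.1 kcal/mol in electronic energy between the separate, relaxed molecules of the two sides at B3LYP-D3(BJ)/def2-TZVP//B3LYP-D3(BJ)/def2-SVP in the gas phase. Then you reach a reaction energy that comes to -74.6 kcal/mol in electronic energy between the separate, relaxed molecules of the two sides at M06-2X/6-311+G(d,p)//B3LYP-D3(BJ)/def2-SVP in the gas phase. The list closes with a reaction energy that comes to -77.2 kcal/mol in electronic energy between the separate, relaxed molecules of the two sides at ωB97X-D/6-311+G(d,p)//B3LYP-D3(BJ)/def2-SVP in the gas phase.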